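`C[C@@H:9]1[O:2][C:7](=O)[CH2:3][CH:4]=[C:6]1c1cc(F)cc(F)c1`

Notes on this step, for rereading later. Start with the ring atoms. C9 carries a methyl group and a hydrogen, and it is joined to the ring oxygen O2 and to C6. C6 carries the phenyl ring with its two fluorine atoms and is double-bonded to C4. C3 is a methylene between C4 and the carbonyl carbon C7, and C7 holds O2 as well as the carbonyl oxygen. The drawn molecule is a six-membered ring.

The reaction as drawn: `C[C@@H:9]1[O:2][C:7](=O)[CH2:3][CH:4]=[C:6]1c1cc(F)cc(F)c1>>C/[CH:9]=[C:6](\c1cc(F)cc(F)c1)[CH:4]=[CH2:3].O=[C:7]=[O:2]`.

The step drawn here, read from left to right, is a retro-hetero-Diels-Alder loss of carbon dioxide from a 3,6-dihydro-2-pyranone to a diene.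

Reading the two sides against each other: C3-C7 breaks and C9-O2 breaks. C7 leaves with both its oxygens as carbon dioxide, and O2-C7 rises to a double bond. In the carbon chain left behind, C6-C9 rises to a double bond, C3-C4 rises to a double bond, and C4-C6 drops to a single bond. The methyl group stays on C9 and the fluorinated phenyl ring stays on C6.

The saddle point and the minima on both sides were optimised at B3LYP-D3(BJ)/def2-SVP, and each other level here is a single point on those geometries. The level is B3LYP-D3(BJ)/def2-SVP in the gas phase and the energies are given in electronic energy, unless something else is named; a barrier is counted from the reactant at its lowest located minimum. Two questions are open. How high is the barrier for this change, and how far does the number differ from level to level for this one saddle point?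

Take the shifts ahead of the barriers. For the first single-point level, in electronic energy in the gas phase, the change from B3LYP-D3(BJ)/def2-SVP to B3LYP/6-31G(d)//B3LYP-D3(BJ)/def2-SVP moves the barrier, counted from the reactant at its lowest located minimum, by 0.0 kcal/mol, which counts as about the same. Now the second single-point level: in electronic energy in the gas phase, the change from B3LYP-D3(BJ)/def2-SVP to B3LYP-D3(BJ)/6-31G(d)//B3LYP-D3(BJ)/def2-SVP moves the barrier, counted from the reactant at its lowest located minimum, by 0.7 kcal/mol, which counts as about the same.

Next, the barriers themselves, with the geometry's own level in front and the two single-point levels in the same order as above: with the saddle point and the minima on both sides kept as optimised at B3LYP-D3(BJ)/def2-SVP, the barrier in electronic energy above the reactant at its lowest located minimum in the gas phase comes to 38.4 kcal/mol at B3LYP-D3(BJ)/def2-SVP, 38.3 kcal/mol at B3LYP/6-31G(d) and 37.7 kcal/mol at B3LYP-D3(BJ)/6-31G(d).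

One more question remains for my notes: what lies between the two sides of the step? The geometry's own level puts it at a 4.1 kcal/mol reaction energy in electronic energy between the separate, relaxed molecules of the two sides at B3LYP-D3(BJ)/def2-SVP in the gas phase. The first single-point level gives a 0.9 kcal/mol reaction energy in electronic energy between the separate, relaxed molecules of the two sides at B3LYP/6-31G(d)//B3LYP-D3(BJ)/def2-SVP in the gas phase. The second one gives a 5.2 kcal/mol reaction energy in electronic energy between the separate, relaxed molecules of the two sides at B3LYP-D3(BJ)/6-31G(d)//B3LYP-D3(BJ)/def2-SVP in the gas phase.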